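`C[N:9]([SiH3:5])[C:4](c1ccc(C#N)cc1)=[O:1]>>C/[N:9]=[C:4](\c1ccc(C#N)cc1)[O:1][SiH3:5]`

`C[N:9]([SiH3:5])[CH:4]=[O:1]>>C/[N:9]=[CH:4]/[O:1][SiH3:5]`

Each of the two reactions drawn here, read from left to right, is a 1,3-shift of a silyl group from nitrogen to oxygen.

Same in both: a nitrogen, N9, carries a methyl group and a silyl group, whose silicon is Si5, and it is bonded to a carbonyl carbon, C4, whose oxygen is O1. Each reactant is an amide with the methyl and the silyl both on its nitrogen. In both reactions Si5-O1 forms and Si5-N9 breaks. N9-C4 rises to a double bond and C4-O1 drops to a single bond. The methyl group stays on N9 throughout.

One thing differs: the group on C4. In the hydrogen member it is a hydrogen atom, which makes the reactant a formamide. In the 4-cyanophenyl member it is a benzene ring bonded to C4 through one ring carbon, with a cyano group on the ring carbon straight across from that one, which makes the reactant a benzamide. Either group sits directly on C4, the atom between N9 and O1, and its own bond to C4 neither forms nor breaks. The cyano group lies further off, out at the far end of the ring. Each product is a silyl imidate: Si5 sits on O1, and C4 keeps its group.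

The zero of both barriers is the reactant at its lowest located minimum; the geometries come from B3LYP-D3(BJ)/def2-SVP for both kinds of energy, the harmonic frequencies from the same level; a gap is called only where it is larger than 1.0 kcal/mol; the level and the medium stay the same throughout: B3LYP-D3(BJ)/def2-SVP, in the gas phase; the zero-point-corrected energy is the electronic energy plus the zero-point energy of the harmonic vibrations.

The 4-cyanophenyl member's barrier stands at 12.4 kcal/mol and the hydrogen member's at 16.5 kcal/mol in electronic energy; the 4-cyanophenyl member's is the lower by 4.1 kcal/mol.

In the zero-point-corrected energy, the 4-cyanophenyl member has a barrier of 12.0 kcal/mol and the hydrogen member one of 16.2 kcal/mol; between the two lies a gap of 4.2 kcal/mol, the 4-cyanophenyl member being the lower.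

From electronic energy to the zero-point-corrected energy the 4-cyanophenyl member's barrier moves by -0.4 kcal/mol and the hydrogen member's by -0.3 kcal/mol; the gap between the two, counted as the hydrogen member's barrier less the 4-cyanophenyl member's, changes from +4.1 kcal/mol to +4.2 kcal/mol, by 0.1 kcal/mol.

Across 244 counted pairs of 171 reactions in this class, barriers move by 0.5 kcal/mol in the median, gaps by 0.2 kcal/mol, each taken without its sign; in eight of ten pairs the gap moves by 0.3 kcal/mol at most; counted over the 162 pairs whose gap is called in electronic energy: the same order in the zero-point-corrected energy in 151, the other order in none, too close to call in 11; this pair is one of those counted.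

For a further pair of this class, the gap in electronic energy carries over to the zero-point-corrected energy as it is, within 0.3 kcal/mol in eight cases of ten; the barriers themselves move at least twice as far: 0.5 kcal/mol in the median against 0.2 kcal/mol; these numbers are on the change of the kind of energy alone, not on how true the harmonic treatment is.

The gap of this pair moves by 0.1 kcal/mol, which lies within the 0.3 kcal/mol of eight in ten; and the order stands: the lower barrier is the 4-cyanophenyl member's in electronic energy and in the zero-point-corrected energy.

How often such an estimate holds was counted on some computed cases of the class; for further cases it may hold less often.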